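The bonds to make and to break are read from the reaction as drawn: `FC(F)(F)[C:1]([CH:3]=[CH2:8])=[O:7].CCO[CH:5]=[CH2:6]>>CCO[C@H:5]1[CH2:8][CH:3]=[C:1](C(F)(F)F)[O:7][CH2:6]1`. The step drawn here, read from left to right, is a hetero-Diels-Alder reaction of a heterodiene with an alkene. One reactant, `[CH2:8]=[CH:3][C:1](=[O:7])C(F)(F)F`, is a vinyl ketone. Its carbonyl carbon C1 is double-bonded to O7, bears the trifluoromethyl group and is joined by a single bond to C3. That carbon carries one hydrogen and is double-bonded to the methylene end C8. The four atoms O7, C1, C3 and C8 make up the heterodiene. The other reactant, `[CH2:6]=[CH:5]OCC`, is ethyl vinyl ether. Its carbon C5 carries one hydrogen and the ethoxy group, attached through the ether oxygen, and is double-bonded to the methylene end C6. These two carbons make up the alkene. Two bonds form: C8-C5 joins the methylene end of the heterodiene to the ethoxy-bearing carbon of the alkene, and O7-C6 joins the carbonyl oxygen to the methylene end of the alkene. In the same step, C8-C3 drops to a single bond, C1-O7 drops to a single bond, C5-C6 drops to a single bond, and C3-C1 rises to a double bond. No bond breaks as drawn, and the trifluoromethyl and ethoxy groups take no part in the bond changes. At the saddle point the reacting atoms form a ring of six atoms, and the transition state is endo. The product, `CCO[C@H:5]1[CH2:8][CH:3]=[C:1](C(F)(F)F)[O:7][CH2:6]1`, contains a new six-membered ring of five carbons and one oxygen. In it, C1 bears the trifluoromethyl group and the ring oxygen O7, while C5 is a stereocentre bearing the ethoxy group. Electronic energies in the gas phase, barriers from the separated molecules; both levels on geometries from B3LYP-D3(BJ)/def2-SVP. At B3LYP-D3(BJ)/def2-SVP this step's barrier is 18.2 kcal/mol, at ωB97M-V/def2-TZVP 25.8 kcal/mol: a move by +7.6 kcal/mol. Eight of ten of the 153 steps of its class computed alike show a move between +6.2 kcal/mol and +8.0 kcal/mol, with a median of +7.1 kcal/mol: this step lies inside that span. What to allow for on a next step of this class computed alike: 0.9 kcal/mol around the barrier at B3LYP-D3(BJ)/def2-SVP with the class's median added, as in eight of ten or more of these steps. Held against this step: the sum, 25.3 kcal/mol, lies 0.5 kcal/mol from the barrier at ωB97M-V/def2-TZVP, 25.8 kcal/mol: inside the allowance.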